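Two bonds concern us on this board, in `COC[N:2]=[N+:3]=[N-:9].COC[CH:6]=[C:8](C)C>>COC[N:2]1[N:3]=[N:9][C:8](C)(C)[C@H:6]1COC`: N2-C6 and N9-C8 have to form. The drawing marks no bond as breaking. C6-C8 drops to a single bond, and N2-N3 drops to a single bond. Reading the product, we count a ring of five atoms: N2, N3, N9, C8 and C6. C8 carries both methyl groups, C6 keeps its hydrogen and its methoxymethyl group, and N2 keeps the methoxymethyl group it brought from the azide. As drawn, from left to right, this step is a 1,3-dipolar cycloaddition of an azide to an alkene.

We are looking at one saddle point between the separated molecules and this ring. How high does it stand? When we say "the barrier", which number do we mean? And as we pass from one kind of energy to the next, which way does the value move, and by how much?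

We fix the convention here: unless the sentence names something else, read every energy as electronic energy at ωB97M-V/def2-TZVP on geometries from B3LYP-D3(BJ)/def2-SVP in the gas phase and every barrier as measured from the separated molecules. We start from the bare electronic energy and write up a barrier of 21.1 kcal/mol at ωB97M-V/def2-TZVP//B3LYP-D3(BJ)/def2-SVP in the gas phase, in electronic energy, above the separated molecules. Every other entry on the board belongs to this same saddle point.

We bring in the zero-point energy next, and the board gets a barrier of 22.0 kcal/mol at ωB97M-V/def2-TZVP//B3LYP-D3(BJ)/def2-SVP in the gas phase, in electronic energy with zero-point energy, above the separated molecules. Beside it goes the enthalpy, with a barrier of 21.4 kcal/mol at ωB97M-V/def2-TZVP//B3LYP-D3(BJ)/def2-SVP in the gas phase, in enthalpy, above the separated molecules. Free energy comes next, and the calculation gives a barrier of 35.9 kcal/mol at ωB97M-V/def2-TZVP//B3LYP-D3(BJ)/def2-SVP in the gas phase, in free energy (harmonic, 1 atm), above the separated molecules. Now we treat the low modes after Grimme, and the saddle point carries a barrier of 36.1 kcal/mol at ωB97M-V/def2-TZVP//B3LYP-D3(BJ)/def2-SVP in the gas phase, in free energy (low modes after Grimme, 1 atm), above the separated molecules.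

One choice is still open to us. For dissolved molecules, the standard state of a free energy is the agreed concentration at which each species is taken to stand. With harmonic modes and the molar standard state, we write a barrier of 34.0 kcal/mol at ωB97M-V/def2-TZVP//B3LYP-D3(BJ)/def2-SVP in the gas phase, in free energy (harmonic, 1 M), above the separated molecules. With low modes after Grimme and that same molar state, the board takes a barrier of 34.2 kcal/mol at ωB97M-V/def2-TZVP//B3LYP-D3(BJ)/def2-SVP in the gas phase, in free energy (low modes after Grimme, 1 M), above the separated molecules. Seen as a shift, going from electronic energy to free energy (low modes after Grimme, 1 M) at B3LYP-D3(BJ)/def2-SVP in the gas phase raises the barrier, counted from the separated molecules, by 13.1 kcal/mol.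

Where does the step lead? The path shows a -22.1 kcal/mol reaction energy at B3LYP-D3(BJ)/def2-SVP in the gas phase, in electronic energy, between the minima at the two ends of the path. The step has a -27.7 kcal/mol reaction energy at ωB97M-V/def2-TZVP//B3LYP-D3(BJ)/def2-SVP in the gas phase, in electronic energy, between the minima at the two ends of the path.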